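`CCO[C:6]#[CH:2].C[S:1][OH:7]`

Look at the two ends of the triple bond, class. C6 carries the ethoxy group through its oxygen, and C2 carries one hydrogen and nothing else. In the partner, S1 carries a methyl group and O7, and O7 carries H7. Here is the reaction as drawn: `CCO[C:6]#[CH:2].C[S:1][OH:7]>>CCO[C:6](=[CH2:2])[S@@:1](C)=[O:7]`.

What has to change? Read the labels on both sides. C2-H7 forms, C6-S1 forms and O7-H7 breaks, so you count two new bonds and one lost bond. In the product, the C2-C6 triple bond has become a double bond, C6 holds the ethoxy group and the sulfur, C2 holds two hydrogens, and S1 holds the methyl group, C6 and a double bond to O7. As drawn, from left to right, this step is a syn addition of a sulfenic acid to an alkyne over five centres, giving the vinyl sulfoxide.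

Now the questions for today. How high is the barrier at this one saddle point? Is that a single number, or several? And where does the step end in energy? The drawing answers none of these, so we turn to the calculation.

For the energies, note one convention: what follows is electronic energy at ωB97M-V/def2-TZVP on geometries from B3LYP-D3(BJ)/def2-SVP in the gas phase, with each barrier counted from the separated molecules, wherever nothing else is named. How high, then? For this saddle point the calculation gives a barrier of 8.0 kcal/mol above the separated molecules, in electronic energy at ωB97M-V/def2-TZVP//B3LYP-D3(BJ)/def2-SVP in the gas phase.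

Is that the whole answer? Keep every geometry exactly as it is and change only the level used for the energy. The barrier in electronic energy above the separated molecules in the gas phase, always with the saddle point and the minima on both sides as optimised at B3LYP-D3(BJ)/def2-SVP, comes to 3.7 kcal/mol at B3LYP-D3(BJ)/def2-SVP, 5.2 kcal/mol at B3LYP-D3(BJ)/def2-TZVP, 11.2 kcal/mol at ωB97X-D/6-311+G(d,p), 8.0 kcal/mol at ωB97X-D/def2-SVP and 8.0 kcal/mol at ωB97M-V/def2-TZVP. That makes five entries for one saddle point.

Now hold the entries against the level that produced the geometry. What shift do you read for each? For this saddle point, from B3LYP-D3(BJ)/def2-SVP to B3LYP-D3(BJ)/def2-TZVP//B3LYP-D3(BJ)/def2-SVP the barrier, counted from the separated molecules, rises by 1.5 kcal/mol; both barriers are in electronic energy in the gas phase. For the same saddle point, from B3LYP-D3(BJ)/def2-SVP to ωB97X-D/6-311+G(d,p)//B3LYP-D3(BJ)/def2-SVP the barrier, counted from the separated molecules, rises by 7.5 kcal/mol; both barriers are in electronic energy in the gas phase. And with the same structures once again, from B3LYP-D3(BJ)/def2-SVP to ωB97X-D/def2-SVP//B3LYP-D3(BJ)/def2-SVP the barrier, counted from the separated molecules, rises by 4.3 kcal/mol; both barriers are in electronic energy in the gas phase.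

Where does the step lead? It leads to `[CH2:2]=[C:6](OCC)[S@@:1](C)=[O:7]`, with the sulfur on C6 and the former H7 on C2.

The step has a reaction energy that comes to -24.2 kcal/mol between the minima at the two ends of the path, in electronic energy at B3LYP-D3(BJ)/def2-SVP in the gas phase. It also has a reaction energy that comes to -33.2 kcal/mol between the minima at the two ends of the path, in electronic energy at ωB97M-V/def2-TZVP//B3LYP-D3(BJ)/def2-SVP in the gas phase.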